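`CC[N+:2](=[CH2:1])[O-:7].Fc1cc(F)cc([C:6]#[N:9])c1`

The bonds to be made or changed are C1-N9, O7-C6, C1-N2 and N9-C6, all in this step: `CC[N+:2](=[CH2:1])[O-:7].Fc1cc(F)cc([C:6]#[N:9])c1>>CC[N:2]1[CH2:1][N:9]=[C:6](c2cc(F)cc(F)c2)[O:7]1`. The step drawn here, read from left to right, is a 1,3-dipolar cycloaddition of a nitrone to a nitrile.

The nitrone has a chain of three reacting atoms, C1, N2 and O7, with N2 in the middle. C1 is a methylene carbon with two hydrogens, joined to N2 by a double bond. N2 also carries an ethyl group and O7, and it has a formal positive charge. O7 is bonded to N2 alone and has a formal negative charge. The ends of this chain are C1 and O7.

The nitrile is a benzene ring with a cyano group. C6 is the cyano carbon, bonded to the ring, and N9 is the terminal nitrogen, joined to C6 by a triple bond. The ring has two fluorines, each meta to the cyano group, and neither stands on a reacting atom. Neither C6 nor N9 has a hydrogen.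

Two bonds have to be made, and the drawing shows which end goes to which. C1-N9 is a new bond, joining the methylene carbon to the nitrile nitrogen. O7-C6 is a new bond, joining the nitrone oxygen to the cyano carbon. C1-N2 drops to a single bond. N9-C6 goes from a triple bond to a double bond. N2-O7 is drawn as a single bond on both sides of the arrow. No atom leaves, so every atom of both molecules ends up in the one product.

What is new in the product is a five-membered ring of N2, C1, N9, C6 and O7. C1 has its two hydrogens and now sits between two nitrogens. N2 has its ethyl group and no formal charge, and O7 has no formal charge either. C6 bears the difluorinated benzene ring.

Counted from the separated molecules; in this class two molecules meet at the saddle point; all at B3LYP-D3(BJ)/def2-SVP, geometries and harmonic frequencies too, as ideal gases at 298.15 K and 1 atm each. The Gibbs free energy of activation is the electronic barrier plus the changes in zero-point energy and thermal enthalpy, plus the entropy term, which is minus the temperature times the change in entropy. A correction of +14.1 kcal/mol leads from 6.9 kcal/mol in electronic energy to 21.0 kcal/mol in free energy. By itself the entropy term is +13.1 kcal/mol: two molecules that moved freely are one unit at the saddle point, and that motion is now vibration. In the 49 reactions counted for this class the median correction is +14.1 kcal/mol, four in five from +13.5 kcal/mol to +14.8 kcal/mol; here it lies inside that range. Among these reactions a correction of +14.1 kcal/mol brought the electronic barrier to the one in free energy, within a margin of 0.7 kcal/mol, in at least four cases in five. For this reaction the sum is 21.0 kcal/mol, the computed barrier 21.0 kcal/mol: a gap of 0.0 kcal/mol, inside the margin.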